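`CC/[N:6]=[C:9](\C)[N:8](C1CC1)[C:1](C)=O>>CC[N:6](/[C:9](C)=[N:8]/C1CC1)[C:1](C)=O`

`CC/[N:6]=[C:9](\C)[N:8](C(C)C)[C:1](C)=O>>CC[N:6](/[C:9](C)=[N:8]/C(C)C)[C:1](C)=O`

The two reactions shown share their class: either one, taken from left to right as drawn, is a 1,3-shift of an acyl group between the two nitrogens of an amidine.

Start with what the two reactions have in common: an ethyl group on N6, a methyl group on C9 and an acetyl group with its carbonyl carbon at C1. On the left-hand side of each stands the amidine that carries the acetyl group on N8, beside the group that names the member. On the right-hand side stands its isomer, with the acetyl group on N6. Set the two sides against each other, and the bond changes are shared by both members: C1-N6 is new, C1-N8 is gone, N8-C9 rises to a double bond and C9-N6 drops to a single bond. The one group that differs is the one on N8. The cyclopropyl member has a three-membered carbon ring there, joined through one ring carbon; the isopropyl member has a carbon bearing two methyl groups. On the left-hand side this group sits directly on N8, an atom whose bonds change, and shares that nitrogen with C1. On the right-hand side it sits on N8 as well, and C1 stands on N6, on the other side of C9.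

Two reaction energies within 1.0 kcal/mol of each other are too close to call; otherwise the more negative one is named as the lower; the four numbers rest on the structures optimised in the gas phase; the four reaction energies are electronic energies, computed at B3LYP-D3(BJ)/def2-SVP; for both members the reaction energy is taken between the reactant and the product, each at its lowest located minimum, right-hand side less left-hand side.

The cyclopropyl member's reaction energy in the gas phase amounts to -3.9 kcal/mol, the isopropyl member's to -3.6 kcal/mol, 0.3 kcal/mol from each other: no lower member is named.

In a conductor-like polarizable continuum model of acetonitrile, -3.1 kcal/mol is computed as the reaction energy of the cyclopropyl member, -2.0 kcal/mol as that of the isopropyl member, so that the cyclopropyl member lies 1.1 kcal/mol lower.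

On paper, the isopropyl member's reaction forwards and the cyclopropyl member's backwards add up to an exchange, whose energy is the isopropyl member's reaction energy less the cyclopropyl member's.

The shifts from the gas phase to the conductor-like model of acetonitrile are +0.8 kcal/mol (the cyclopropyl member) and +1.6 kcal/mol (the isopropyl member): the difference goes from +0.3 kcal/mol to +1.1 kcal/mol, a change of 0.8 kcal/mol.

The count for this class covers 68 pairs built from 62 reactions: by size, reaction energies shift by 0.3 kcal/mol in the median and differences change by 0.6 kcal/mol; eight in ten differences change by no more than 1.2 kcal/mol; ranking is possible in the gas phase for 41 pairs: in the conductor-like model of acetonitrile the ranking comes out the same in 36, opposite in none, too close to call in 5; the pairs counted for the class include this pair.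

For one more pair from the class, carry the difference in the gas phase over unchanged; eight times out of ten the difference in the conductor-like model of acetonitrile lies within 1.2 kcal/mol of that; the ranking is kept in 36 of 41 ranked pairs; single reaction energies are shifted no more than differences in this class: 0.3 kcal/mol against 0.6 kcal/mol in the median; agreement between the two settings is counted; the accuracy of the continuum model is a separate matter.

Carried over unchanged, this pair's difference would be off by 0.8 kcal/mol, within the 1.2 kcal/mol allowed; and a ranking is possible in the conductor-like model of acetonitrile (the cyclopropyl member lower) but not in the gas phase.

How often such an estimate holds was counted on some computed cases of the class; for further cases it may hold less often.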